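The forecaster saw the drawn structures, the list of bonds that change, and the method that was to be used. It saw no energy, no length and no bond order from the calculation. The whole step is `Cl[C:2]#[N+:5][O-:3].O=C1C=CC(=O)[CH:6]=[C:7]1Cl>>O=C1C=CC(=O)[C@@H:6]2[C:2](Cl)=[N:5][O:3][C@:7]12Cl`.

What do the structures say by themselves? Partner A is `[O-:3][N+:5]#[C:2]Cl`, which bears C2, O3 and N5, and partner B is `O=C1C=CC(=O)[C:7](Cl)=[CH:6]1`, which bears C6 and C7. Partner A is a chain of three reacting atoms with a chlorine on its carbon end, a formal positive charge on nitrogen and a formal negative charge on oxygen. Partner B is a six-membered ring with two carbonyl groups and two ring double bonds. C7 carries a chlorine and C6 carries a hydrogen. C2-C6 forms and O3-C7 forms. The result is a five-membered ring of carbon, nitrogen and oxygen atoms, fused to the six-membered ring along C6 and C7.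

How did the forecaster see the two molecules? The forecaster judged the double bond of partner B to be strongly electron-poor, since two carbonyl groups flank it and a chlorine sits on it. It thought of partner A as a small and reactive three-atom unit. The forecaster expected the carbon end of partner A to attack the hydrogen-bearing carbon, and it expected the oxygen end to close onto the chlorine-bearing carbon with some delay. The carbon-carbon contact should therefore come out the shorter of the two at the saddle point.

Where on the path did it place the saddle point? The forecaster reasoned that the addition would release energy and that partner A would need only a slight bend. Both new bonds should then still be long at the top of the climb, and the transition state was expected to be early.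

What of the height? The forecaster argued that the electron-poor double bond and the reactive three-atom unit should give an easy climb. It thought that bringing oxygen onto the chlorinated carbon would add some cost, and that the loss of conjugation in the six-membered ring would add some as well.

Now the calculated geometry. At the saddle point the reacting atoms form a ring of five atoms. In the optimised structure the carbon-carbon contact appears as C2-C6 at 2.18 Å at the transition state. The forecast of 2.15 Å for C2-C6 is 0.03 Å shorter than the calculated value and counts as a hit. For reference, the finished bond is C2-C6 at 1.51 Å at the product end of the path.

The second contact is the one from oxygen. The same structure has O3-C7 at 2.43 Å at the transition state. On this distance, the forecast of 2.40 Å for O3-C7 is 0.03 Å shorter than the calculated value and counts as a hit. When the ring is closed, the path shows O3-C7 at 1.42 Å at the product end of the path.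

How far have the bonds come at that point? A word on definitions: the bond orders are of Wiberg's kind, in the IAO basis and the charges are IAO charges, at B3LYP-D3(BJ)/def2-SVP. Counted in this way, C2-C6 stands at 29% of its change in bond order at the transition state, and O3-C7 stands at 17% of its change in bond order. For the pair, the two forming bonds have made 23% of their change in bond order on average. The bonds that give way inside the two partners show a bond order of 2.03 for C2-N5 and a bond order of 1.51 for C6-C7. As to the place of the saddle point on the path, the blind forecast that the transition state would be early holds: the transition state is early.

How much charge passes between the partners? By the computed charges, partner A has given up 0.04 e of charge at the transition state.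

What does the climb cost? The convention comes before the energies: the level is ωB97X-D/def2-TZVP//B3LYP-D3(BJ)/def2-SVP in the gas phase and the energies are given in electronic energy with zero-point energy, unless something else is named; a barrier is counted from the separated molecules. The geometry level allows a split of its own barrier into parts: the 14.0 kcal/mol of electronic energy to distort partner A, the 4.0 kcal/mol of electronic energy to distort partner B and the electronic interaction energy of -16.4 kcal/mol between them add up to the barrier of 1.6 kcal/mol in electronic energy above the separated molecules at B3LYP-D3(BJ)/def2-SVP in the gas phase. The end of the path is set by a reaction energy of -41.8 kcal/mol in electronic energy with zero-point energy between the separate, relaxed molecules of the two sides at ωB97X-D/def2-TZVP//B3LYP-D3(BJ)/def2-SVP in the gas phase. The climb itself comes out as a 10.7 kcal/mol barrier in electronic energy with zero-point energy above the separated molecules at ωB97X-D/def2-TZVP//B3LYP-D3(BJ)/def2-SVP in the gas phase. The blind forecast of 11.0 kcal/mol for the barrier in electronic energy with zero-point energy above the separated molecules at ωB97X-D/def2-TZVP//B3LYP-D3(BJ)/def2-SVP in the gas phase lies 0.3 kcal/mol over the calculated value and counts as a hit.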